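`CO[C:7](=O)[CH-:3]S(C)(=O)=O.C=C(Br)[C:4](=[O:6])[O:1]C`

How high is the barrier of the addition below, and what does that number stand for once the kind of energy and the level are named?

C3 bears the formal negative charge and one hydrogen, and it sits between a methylsulfonyl group and the ester carbon C7, which carries its own methoxy group. C4 in the partner molecule is also an ester carbon: it holds the double-bonded O6, the methoxy oxygen O1 and an alkene carbon that bears bromine and ends in a methylene group. The reaction as drawn is `CO[C:7](=O)[CH-:3]S(C)(=O)=O.C=C(Br)[C:4](=[O:6])[O:1]C>>C=C(Br)[C@:4]([C@@H:3](S(C)(=O)=O)[C:7](=O)OC)([O-:6])[O:1]C`. The step drawn here, read from left to right, is a 1,2-addition of a nucleophile to the carbonyl group of an unsaturated carbonyl compound. C3-C4 forms, C4-O6 drops to a single bond, and O6 ends with the formal negative charge on a tetrahedral C4. O1 stays on C4.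

From the structures alone the forecaster judged the nucleophile weak, with its charge spread over the sulfonyl and ester groups. It reasoned that this spread would be lost once C3 turned tetrahedral. The forecaster thought the ester carbonyl deactivated by O1 and expected the charge to end up localized on O6. Trading a stabilized carbanion for a localized alkoxide on a quaternary carbon should cost energy even with a polar continuum around it. The adduct should therefore lie above the separated reactants. The barrier should exceed that gap, and the forecaster pictured a late transition state with C3 rehybridizing and the carbonyl pyramidalizing.

The first energy to settle is the barrier itself. What follows is electronic energy at ωB97M-V/def2-TZVP on geometries from B3LYP-D3(BJ)/ma-def2-SVP (with p functions on hydrogen) in a conductor-like polarizable continuum model of dimethyl sulfoxide, with each barrier counted from the separated molecules, wherever nothing else is named; the geometries were optimised in that medium too. For this saddle point the calculation gives a barrier that comes to 11.0 kcal/mol in electronic energy above the separated molecules at ωB97M-V/def2-TZVP//B3LYP-D3(BJ)/ma-def2-SVP (with p functions on hydrogen) in a conductor-like polarizable continuum model of dimethyl sulfoxide. On the height of this climb, the blind forecast of 15.0 kcal/mol for the barrier in electronic energy above the separated molecules at ωB97M-V/def2-TZVP//B3LYP-D3(BJ)/ma-def2-SVP (with p functions on hydrogen) in a conductor-like polarizable continuum model of dimethyl sulfoxide turned out 4.0 kcal/mol too high.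

That number is only the start, because the kind of energy can be changed while the saddle point stays the same. With zero-point energy included, the same structure has a barrier that comes to 11.7 kcal/mol in electronic energy with zero-point energy above the separated molecules at ωB97M-V/def2-TZVP//B3LYP-D3(BJ)/ma-def2-SVP (with p functions on hydrogen) in a conductor-like polarizable continuum model of dimethyl sulfoxide. Enthalpy gives a barrier that comes to 11.4 kcal/mol in enthalpy above the separated molecules at ωB97M-V/def2-TZVP//B3LYP-D3(BJ)/ma-def2-SVP (with p functions on hydrogen) in a conductor-like polarizable continuum model of dimethyl sulfoxide. Harmonic free energy brings a barrier that comes to 25.7 kcal/mol in free energy (harmonic, 1 atm) above the separated molecules at ωB97M-V/def2-TZVP//B3LYP-D3(BJ)/ma-def2-SVP (with p functions on hydrogen) in a conductor-like polarizable continuum model of dimethyl sulfoxide. The treatment of low modes after Grimme places the entropy of each vibration between that of a harmonic oscillator and that of a free rotor, closer to the rotor the softer the vibration, while zero-point energy and enthalpy stay harmonic. With that treatment the saddle point has a barrier that comes to 26.3 kcal/mol in free energy (low modes after Grimme, 1 atm) above the separated molecules at ωB97M-V/def2-TZVP//B3LYP-D3(BJ)/ma-def2-SVP (with p functions on hydrogen) in a conductor-like polarizable continuum model of dimethyl sulfoxide. The standard state is a further choice. The harmonic treatment then yields a barrier that comes to 23.8 kcal/mol in free energy (harmonic, 1 M) above the separated molecules at ωB97M-V/def2-TZVP//B3LYP-D3(BJ)/ma-def2-SVP (with p functions on hydrogen) in a conductor-like polarizable continuum model of dimethyl sulfoxide. The treatment after Grimme yields a barrier that comes to 24.4 kcal/mol in free energy (low modes after Grimme, 1 M) above the separated molecules at ωB97M-V/def2-TZVP//B3LYP-D3(BJ)/ma-def2-SVP (with p functions on hydrogen) in a conductor-like polarizable continuum model of dimethyl sulfoxide.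

The level of theory is the other thing to vary, on unchanged geometries. With the saddle point and the minima on both sides kept as optimised at B3LYP-D3(BJ)/ma-def2-SVP (with p functions on hydrogen), the barrier in electronic energy above the separated molecules in a conductor-like polarizable continuum model of dimethyl sulfoxide comes to 9.4 kcal/mol at B3LYP-D3(BJ)/ma-def2-SVP (with p functions on hydrogen), 11.1 kcal/mol at PBE0-D3(BJ)/def2-TZVP, 14.2 kcal/mol at ωB97X-D/def2-TZVP and 11.0 kcal/mol at ωB97M-V/def2-TZVP.

What remains is where the step leads. The optimised minima show a reaction energy that comes to 12.6 kcal/mol in electronic energy between the minima at the two ends of the path at B3LYP-D3(BJ)/ma-def2-SVP (with p functions on hydrogen) in a conductor-like polarizable continuum model of dimethyl sulfoxide. The same minima have a reaction energy that comes to 10.8 kcal/mol in electronic energy between the minima at the two ends of the path at ωB97M-V/def2-TZVP//B3LYP-D3(BJ)/ma-def2-SVP (with p functions on hydrogen) in a conductor-like polarizable continuum model of dimethyl sulfoxide. This addition has a reaction energy that comes to 4.7 kcal/mol in electronic energy between the separate, relaxed molecules of the two sides at ωB97M-V/def2-TZVP//B3LYP-D3(BJ)/ma-def2-SVP (with p functions on hydrogen) in a conductor-like polarizable continuum model of dimethyl sulfoxide. The blind forecast of 7.0 kcal/mol for the reaction energy in electronic energy between the separate, relaxed molecules of the two sides at ωB97M-V/def2-TZVP//B3LYP-D3(BJ)/ma-def2-SVP (with p functions on hydrogen) in a conductor-like polarizable continuum model of dimethyl sulfoxide turned out 2.3 kcal/mol too high.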